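Start with what sits where. In `COC(=O)[CH:7]=[N+:1]=[N-:4]` the diazo carbon C7 carries one hydrogen and a methyl ester group, and it is joined to N1, which is joined to the terminal nitrogen N4. In `COB(OC)[C:2]#[CH:9]` the alkyne carbon C2 bears the boron with its two methoxy groups, while C9 is the terminal end with only a hydrogen. The product `COB(OC)[C:2]1=[CH:9][C@@H:7](C(=O)OC)[N:1]=[N:4]1` is a five-membered ring. C7-C9 forms and N4-C2 forms in the same step. C7-N1 drops to a single bond, and C9-C2 drops to a double bond. The reacting atoms make a ring of five atoms at the saddle point, and the ester carbonyl group is s-trans to the C7-N1 bond.

Now the view from the structures alone. The forecaster reasoned that the ester on C7 stabilises the dipole and makes it less nucleophilic, which should push the barrier up. It reasoned that the boron group activates the alkyne, and it expected the two effects to cancel roughly. The forecaster thought the s-trans form would keep the ester clear of the incoming alkyne, so it expected a barrier in the ordinary range for this kind of cycloaddition. For the reaction energy the forecaster argued that two sigma bonds are bought with two pi bonds and that the alkyne pi bond is cheap to give up. It expected a strongly downhill step, and it thought the non-aromatic product would keep back part of the gain.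

One definition to have ready for later, the softened handling of floppy vibrations. Each vibration's entropy is placed between that of a harmonic oscillator and that of a free rotor, sliding toward the rotor as the vibration gets softer, while everything apart from the entropy stays harmonic.

Convention for everything below: unless something else is named, an energy here is an electronic energy at ωB97M-V/def2-TZVP on geometries from B3LYP-D3(BJ)/def2-SVP in the gas phase, and a barrier is counted from the complex of the two partners. With that fixed, the saddle point stands at a barrier of 21.5 kcal/mol in electronic energy above the complex of the two partners at ωB97M-V/def2-TZVP//B3LYP-D3(BJ)/def2-SVP in the gas phase. On the height of the climb, the blind forecast of 18.0 kcal/mol for the barrier in electronic energy above the complex of the two partners at ωB97M-V/def2-TZVP//B3LYP-D3(BJ)/def2-SVP in the gas phase came out 3.5 kcal/mol too low. The two ends of the path are separated by a reaction energy in electronic energy between the minima at the two ends of the path at ωB97M-V/def2-TZVP//B3LYP-D3(BJ)/def2-SVP in the gas phase that comes to -36.7 kcal/mol. The blind forecast of -48.0 kcal/mol for the reaction energy in electronic energy between the minima at the two ends of the path at ωB97M-V/def2-TZVP//B3LYP-D3(BJ)/def2-SVP in the gas phase came out 11.3 kcal/mol too low.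

Next, the same saddle point in other kinds of energy, one correction at a time. For the vibrational ground level, going from electronic energy to electronic energy with zero-point energy at B3LYP-D3(BJ)/def2-SVP in the gas phase moves the barrier, counted from the complex of the two partners, by 0.0 kcal/mol, which counts as about the same. With thermal terms, going from electronic energy to enthalpy at B3LYP-D3(BJ)/def2-SVP in the gas phase moves the barrier, counted from the complex of the two partners, by 0.9 kcal/mol, which counts as about the same. The enthalpy version is a barrier of 20.7 kcal/mol in enthalpy above the complex of the two partners at ωB97M-V/def2-TZVP//B3LYP-D3(BJ)/def2-SVP in the gas phase. With the entropy term included, going from electronic energy to free energy (harmonic, 1 atm) at B3LYP-D3(BJ)/def2-SVP in the gas phase raises the barrier, counted from the complex of the two partners, by 1.1 kcal/mol. That version is a barrier of 22.7 kcal/mol in free energy (harmonic, 1 atm) above the complex of the two partners at ωB97M-V/def2-TZVP//B3LYP-D3(BJ)/def2-SVP in the gas phase. With the floppy vibrations softened as defined above, the calculation has a barrier of 22.4 kcal/mol in free energy (low modes after Grimme, 1 atm) above the complex of the two partners at ωB97M-V/def2-TZVP//B3LYP-D3(BJ)/def2-SVP in the gas phase. Changing the standard state as well leaves a barrier of 22.4 kcal/mol in free energy (low modes after Grimme, 1 M) above the complex of the two partners at ωB97M-V/def2-TZVP//B3LYP-D3(BJ)/def2-SVP in the gas phase.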